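The question is which bonds are new and which are gone when an alkyne and a sulfenic acid give a vinyl sulfoxide, and where this step stands in its class. In the alkyne `CC(C)(C1CCC1)[C:4]#[CH:9]`, the inner alkyne carbon C4 bears a carbon with two methyl groups and a cyclobutyl ring, and the end carbon C9 bears one hydrogen. In the sulfenic acid `C[S:3][OH:7]`, S3 bears a methyl group and O7, and O7 bears H7. The reaction as drawn is `CC(C)(C1CCC1)[C:4]#[CH:9].C[S:3][OH:7]>>CC(C)(C1CCC1)[C:4](=[CH2:9])[S@:3](C)=[O:7]`. As drawn, from left to right, this step is a syn addition of a sulfenic acid to an alkyne over five centres, giving the vinyl sulfoxide. The product is `CC(C)(C1CCC1)[C:4](=[CH2:9])[S@:3](C)=[O:7]`. On the product side, the new bonds are C9-H7 and C4-S3, and O7-H7 is gone: H7 passes from O7 to C9. C9 is now a methylene end with two hydrogens, the former H7 among them. C4 carries S3 and the carbon with the two methyl groups, and the link between C4 and C9 is drawn as a double bond where the alkyne has a triple bond. S3 bears three groups in the product: the methyl group, C4 and O7. The sulfur-oxygen link, drawn single in the acid, is drawn double in the sulfoxide, and O7 has lost its hydrogen. The sulfur of the product is drawn as a stereocentre with a defined configuration.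

The two levels differ in how the energy is computed, not in the structures: the geometries are those of B3LYP-D3(BJ)/def2-SVP; reaction energies are differences between the separate, relaxed molecules of the two sides; all energies are electronic energies in the gas phase. The reaction energy of this step is -23.7 kcal/mol at B3LYP-D3(BJ)/def2-SVP, -26.9 kcal/mol at ωB97M-V/def2-TZVP; that is a shift of -3.2 kcal/mol. Among the 289 steps counted for this class, the shift has its median at -4.4 kcal/mol; -5.1 kcal/mol to -2.8 kcal/mol holds eight of ten; this step, one of those counted, lies inside that span. For a further step of this class, take 4.4 kcal/mol off its reaction energy at B3LYP-D3(BJ)/def2-SVP to estimate the one at ωB97M-V/def2-TZVP, give or take 1.6 kcal/mol, as far as that span reaches from the median; what the margin covers is the shift's spread among the counted steps, not the error of either level. Applied to this step, the rule turns -23.7 kcal/mol into -28.1 kcal/mol (less 4.4 kcal/mol); the value computed at ωB97M-V/def2-TZVP is -26.9 kcal/mol; the two values lie 1.2 kcal/mol apart, inside the margin.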